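Notes to self, written so I can redo this step from the structures alone.

Left partner: `[CH:8]#[N+:6][S-:1]`. C8 carries one hydrogen and nothing else besides its triple bond to N6; N6 bears the formal plus charge, and S1, bonded to N6 alone, bears the formal minus charge. Other partner: `COC[C:5]#[N:9]`. C5 is triply bonded to N9, and on C5 sits the methoxymethyl group, with a methylene next to C5 and the ether oxygen on that methylene. N9 has no other substituent. Neither partner contains a ring.

Drawn on the right is `COC[c:5]1[s:1][n:6][cH:8][n:9]1`: a five-membered ring of S1, N6, C8, N9 and C5, with the hydrogen still on C8 and the methoxymethyl group still on C5. Reading round the ring, S1 is bonded to N6 and C5, and N9 is bonded to C8 and C5. N6 and S1 carry no formal charge there. The cyano group of the second partner is built into the ring: C5 and N9 both end up as ring atoms, and C8, N6 and S1 supply the other three. Two bonds form, C8-N9 and S1-C5.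

The step drawn here, read from left to right, is a 1,3-dipolar cycloaddition of a nitrile sulfide to a nitrile.

Conventions for what comes: energies are given in electronic energy at B3LYP-D3(BJ)/def2-SVP in the gas phase, unless something else is named, and a barrier is counted from the complex of the two partners. Likewise, the bond orders are of Wiberg's kind, in the IAO basis. The path runs in one stage.

Where on the way from the two partners to the ring does the transition state lie? The transition state comes at 28% of the stretch of the path in which the bonds change.

How high does it stand? The calculation finds a barrier of 10.1 kcal/mol in electronic energy above the complex of the two partners at B3LYP-D3(BJ)/def2-SVP in the gas phase. Beside it stands a barrier of 12.1 kcal/mol in electronic energy above the complex of the two partners at ωB97M-V/def2-TZVP//B3LYP-D3(BJ)/def2-SVP in the gas phase.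

And how far have the two forming bonds come there? The two forming bonds have made 20% of their change in bond order at the transition state, on average: by that measure (under 40% early, over 60% late) it is early; where it lies on the way, in per cent of the stretch, is another measure.

Now back to C8 and N9, and to S1 and C5. At 51% of the stretch of the path in which the bonds change the electronic energy at B3LYP-D3(BJ)/def2-SVP in the gas phase is 1.1 kcal/mol above the complex of the two partners, with C8-N9 at 1.79 Å (bond order 0.65), S1-C5 at 2.43 Å (0.50).

Then the same two bonds, C8-N9 and S1-C5, once more. At 97% of that stretch the energy is -44.7 kcal/mol, with C8-N9 at 1.39 Å (bond order 1.20), S1-C5 at 1.88 Å (1.07).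

The point at 97% of that stretch is not the path's end: its energy stands 4.5 kcal/mol above the minimum at the product end of the path. The step as a whole comes out with a -49.2 kcal/mol reaction energy in electronic energy between the minima at the two ends of the path at B3LYP-D3(BJ)/def2-SVP in the gas phase.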